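Look at this step with me: `C1C([CH2:9]NC(=O)C2c3c(ccc([N+]([O-])=O)c3)OC(C)(C=2)C)C1.c1cc2C(=O)[N:3](C(c2cc1)=O)[O:1]>>C1(C(N[CH:9]C2CC2)=O)c2c(OC(C=1)(C)C)ccc([N+]([O-])=O)c2.c1ccc2C([N:3]([OH:1])C(c2c1)=O)=O`. What struck the forecaster first? The forecaster reasoned that the oxygen radical O1 would remove H9 from C9 and that the hydrogen would move as an atom. The forecaster saw the structures, the changing bonds, the method and the questions, but no number.

What about the carbon left behind? The radical on C9 was expected to be stabilised twice. The lone pair on the amide nitrogen should donate into it, and sharing with the carbonyl should weaken this. The cyclopropyl ring should stabilise it too through its bent bonds. So the forecaster expected C9-H9 to be clearly weaker than an ordinary secondary carbon-hydrogen bond and only slightly stronger than the new bond to O1. The step should then be roughly thermoneutral or slightly uphill.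

And the barrier? The forecaster argued that an electrophilic oxyl and a hydridic carbon next to nitrogen should help the transition state through polar effects. It assumed that the acyl group and the nitro-substituted unit would reduce this help somewhat. It reasoned, mistakenly, that a quite stabilised radical and a new bond of no special strength would keep the barrier down: a stabilised carbon radical does help, but a stabilised oxyl and a weaker new bond tend to raise the barrier. It also expected the two partners to be bound to each other and to lose some of that binding at the transition state, which would raise the figure a little.

How should the transition state look? A transfer close to thermoneutral should place it near the middle, and a slightly uphill one should shift it a little toward the products. The forecaster reasoned that oxygen-hydrogen bonds were intrinsically shorter than carbon-hydrogen bonds, so it expected H9-O1 to be the shorter of the two there. The forecaster concluded with one figure for the barrier and one length for each of these bonds.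

As drawn, the step is a hydrogen atom transfer to the phthalimide N-oxyl radical.

The source of both energies and geometries is the neural network potential OrbMol v2. The potential stands in for ωB97M-V with def2-TZVPD. Each electronic energy holds a correction from a small network trained on similar steps at the potential's target DFT level. Values are gas-phase electronic energy, counted from the two partners' complex.

So how high is the climb? It comes out as a barrier of 19.1 kcal/mol. The blind forecast of 14.0 kcal/mol for the barrier lies 5.1 kcal/mol under the calculated value. Next comes a 5.7 kcal/mol reaction energy, between the path's two minima, with the products together as one complex. Only one starting arrangement and conformer of the partners was followed.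

Now turn to the geometry, and take the carbon side. In the calculation you find C9-H9 of length 1.09 Å at the path's start and a C9-H9 distance of 1.27 Å in the transition structure. The guess of 1.30 Å for C9-H9 is 0.03 Å longer than the calculated value.

Look at N3-O1 as well: the reactant has an N3-O1 length of 1.25 Å at the start of the path, the transition state an N3-O1 distance of 1.32 Å in the transition state and the product an N3-O1 distance of 1.36 Å at the product end.

What about the oxygen side? The product has H9-O1 of length 0.98 Å at the end of the path, and the optimised saddle point shows H9-O1 of length 1.30 Å in the transition structure. The guess of 1.19 Å for H9-O1 is 0.11 Å shorter than the calculated value. Zero-point energy is left out of the electronic energies, while a hydrogen moves in this step.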